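Start with what sits on the reacting carbons of this reaction, `C/C=[C:4](N)\[C:3]([OH:8])=[CH:6]/N>>[H]/[O+:8]=[C-:3]/[CH:6](N)/[C:4](N)=C\C`: you find a hydroxyl group on C3, an amino group on C4, and an amino group and a hydrogen on C6. In this step a carbon-carbon bond forms, a carbon-carbon bond breaks, a carbon-oxygen single bond becomes a double bond and a carbon-carbon double bond becomes a single bond; the steps of its class, steps that start from one molecule, taken from a public data set and computed anew, all share this pattern of bonds between the same elements. Of a structure only the changing bonds, and which of them have an atom in common, decide on membership; 10 non-hydrogen atoms is the largest member's size.

What is the reactant? You have an open chain of five carbons, with a methyl group at one end and C6 at the other, and two carbon-carbon double bonds in it. One of them is C3-C6; the other joins C4 to the unlabelled carbon that carries the methyl group. C3 is bonded to C4, C6 and O8. Which bonds change? C4-C6 forms and C3-C4 breaks. C3-O8 rises to a double bond, and C3-C6 drops to a single bond. And what do the reacting atoms do at the saddle point? There C3, C4 and C6 form a three-membered ring, and O8 lies outside it. What is new in the product? C6 now has four single bonds: to C3, to C4, to its amino group and to its hydrogen. C3 has two neighbours, C6 and O8, and bears a formal negative charge. O8, with its hydrogen and its double bond to C3, bears a formal positive charge.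

The two barriers told here count from the minimum at the reactant end of the path; in this class one molecule passes through the saddle point; all at B3LYP-D3(BJ)/def2-SVP, geometries and harmonic frequencies too, as an ideal gas at 298.15 K and 1 atm. A free energy of activation holds more than the electronic barrier: the changes in zero-point energy and thermal enthalpy, and the entropy change times minus the temperature. -1.7 kcal/mol: that is the correction of this step, whose barrier is 69.3 kcal/mol in electronic energy and 67.6 kcal/mol in free energy. 65 steps of the class are counted: their median correction is -1.3 kcal/mol, and four of five run from -2.2 kcal/mol to -0.6 kcal/mol; this step's correction lies inside that range. An estimate for a further step of the class: its electronic barrier with 1.3 kcal/mol taken off, give or take 0.9 kcal/mol; at least four counted steps in five bear that out. Tried on this step: 69.3 kcal/mol with 1.3 kcal/mol taken off comes to 68.0 kcal/mol; the calculation gives 67.6 kcal/mol: 0.4 kcal/mol off, inside the margin.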